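`C/[N:3]=[CH:4]/[C:7](C1CC1)=[CH:2]\[O:9][C:6](C)=O`

N3-C6 and O9-C6 are the bonds to look for in `C/[N:3]=[CH:4]/[C:7](C1CC1)=[CH:2]\[O:9][C:6](C)=O>>C[N:3](/[CH:4]=[C:7](/C1CC1)[CH:2]=[O:9])[C:6](C)=O`. N3-C6 is the new bond, and O9-C6 is lost. The step drawn here, read from left to right, is a 1,5-shift of an acyl group from oxygen to nitrogen.

Start on the left. One molecule goes in and one comes out, with the same atoms, and the left-hand molecule has two ends joined through C7. One end is an imine: N3 is double-bonded to C4, N3 carries a methyl group, and C4 carries one hydrogen. The other end is an enol acetate: C2 carries one hydrogen, is double-bonded to C7 and is singly bonded to O9, and O9 is joined to C6. C6 is the carbonyl carbon of the acetyl group, with a methyl group of its own and a doubly bonded oxygen that has no label. C7 stands between the two ends. It is bonded to C4 and to C2, it carries no hydrogen, and its third neighbour is a cyclopropyl group, the one ring in the molecule.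

Now walk along the chain from O9 to N3: O9, C2, C7, C4, N3, five atoms in a row. The acetyl group starts on one end of that row and finishes on the other. C6 keeps its methyl group and its carbonyl oxygen, and what changes for it is the partner: oxygen O9 on the left, nitrogen N3 on the right.

The row has to be rewritten to match. N3-C4 drops to a single bond. C4-C7 rises to a double bond. C7-C2 drops to a single bond. C2-O9 rises to a double bond.

The right-hand molecule is therefore an amide at one end and an aldehyde at the other. N3 has three carbon neighbours: its methyl carbon, C4 and C6. C4 keeps its hydrogen and now carries the double bond to C7. C2 keeps its hydrogen and is the aldehyde carbon, with O9 as the aldehyde oxygen. The cyclopropyl group stays on C7, right beside both C4 and C2, and its ring is the same on both sides of the drawing.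

A bond's progress is the share made of its change in Wiberg bond order from end to end of the path; the energies, electronic, in the gas phase, at B3LYP-D3(BJ)/def2-SVP, count from the minimum at the reactant end of the path. This step's barrier is 8.6 kcal/mol and its reaction energy -6.2 kcal/mol. The saddle point has N3-C6 at 1.84 Å (bond order 0.47) and O9-C6 at 1.56 Å (bond order 0.67). 37%: so far, on the mean, the two forming and breaking bonds have come at the saddle point; over 35 steps of the class, computed alike, the median is 37%, and the middle eight tenths run from 31% to 41%: this step lies inside that span. These steps split at their median reaction energy, -6.4 kcal/mol: the more downhill half has its saddle points at a median of 35%, the other half at 37%: in this class the bonds have come less far at the saddle points of the more downhill steps; this step is of the less downhill half. Three classes, computed alike and ordered by their median reaction energies, each with that median and, behind it, the median of how far the bonds have come at its saddle points: an intramolecular Diels-Alder reaction, 342 steps: -36.4 kcal/mol, 35%; a Wolff rearrangement, 106 steps: -23.2 kcal/mol, 40%; this step's class, 35 steps: -6.4 kcal/mol, 37%. Eight of ten or more of the steps of this step's class keep within 6 points of its median; allow for as much on a next step of the class; less far the more downhill that next step is. At the more reliable ωB97M-V/def2-TZVP the median reaction energy for the Wolff rearrangement would be about -33 kcal/mol in place of -23.2 kcal/mol.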